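Take nothing on trust; start with what is drawn. In `C[C:8]([CH3:6])=[C:4](C)[C:5](=[O:3])C(C)C` the carbonyl carbon C5 carries O3 and an isopropyl group. Next to it stands C4, which bears a methyl group and is double-bonded to C8. C8 in turn bears two methyl groups, and one of them is C6, the carbon that holds H6. What lies between H6 and O3 as drawn? Only the chain C6, C8, C4, C5. The step as drawn is `CC(C)[C:5]([C:4](C)=[C:8](C)[CH3:6])=[O:3]>>CC(C)/[C:5](=[C:4](\C)[C:8](C)=[CH2:6])[OH:3]`.

As drawn, from left to right, this step is a [1,5] sigmatropic shift of hydrogen from a methyl group, cis to the carbonyl group, to the oxygen of an enone or enal, giving a dienol.

The drawing fixes what must change. H6-O3 forms and H6-C6 breaks. C6-C8 rises to a double bond, C8-C4 drops to a single bond, C4-C5 rises to a double bond, and C5-O3 drops to a single bond.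

The forecaster reasoned that an uncatalysed transfer of a neutral hydrogen through a cyclic arrangement would need a barrier like those of such shifts in unactivated hydrocarbon frameworks. It thought the carbonyl oxygen would lower that barrier somewhat as a better acceptor than a carbon terminus. The forecaster expected the dienol to lie above the ketone because a carbon-oxygen double bond would be worth more than a carbon-carbon double bond. It concluded that the transition state should be late, with the oxygen-hydrogen bond well formed and the carbon-hydrogen bond largely broken. Both bond changes were expected to belong to one cyclic motion with neither leading the other. The forecaster pictured a single stage with no intermediate.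

What follows is electronic energy at B3LYP-D3(BJ)/def2-SVP in the gas phase, with each barrier counted from the minimum at the reactant end of the path, wherever nothing else is named. By bond order is meant the Wiberg bond order in the IAO basis, by charge the IAO charge.

Where does the transition state lie? The transition state comes at 45% of the stretch of the path in which the bonds change. What has become of H6-O3 and H6-C6 at that point? At 45% of the stretch of the path in which the bonds change, the electronic energy at B3LYP-D3(BJ)/def2-SVP in the gas phase is 26.1 kcal/mol above the minimum at the reactant end of the path, with H6-O3 at 1.24 Å (bond order 0.42), H6-C6 at 1.38 Å (0.43). The blind forecast that the transition state would be late does not hold: early or late is judged here by the bond orders: on average the two forming and breaking bonds have come 54% of their way at the transition state (early under 40%, late over 60%), which makes it central; the place on the way, in per cent of the stretch, is a second measure. As for the sequence of H6-C6 and H6-O3, the blind forecast that the two bonds would change together along the path is left without a verdict here.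

How high is the barrier? The calculation gives a barrier of 29.6 kcal/mol in electronic energy above the minimum at the reactant end of the path at ωB97M-V/def2-TZVP//B3LYP-D3(BJ)/def2-SVP in the gas phase. Beside it stands a barrier of 26.1 kcal/mol in electronic energy above the minimum at the reactant end of the path at B3LYP-D3(BJ)/def2-SVP in the gas phase. The blind forecast of 37.0 kcal/mol for the barrier in electronic energy above the minimum at the reactant end of the path at B3LYP-D3(BJ)/def2-SVP in the gas phase turned out 10.9 kcal/mol too high.

How many stages does the path have? The blind forecast that the path would run in one stage holds: the path has a single stage.

Beyond the transition state, where does H6 stand between C6 and O3? At 76% of the stretch of the path in which the bonds change, the electronic energy at B3LYP-D3(BJ)/def2-SVP in the gas phase is 17.7 kcal/mol above the minimum at the reactant end of the path, with H6-O3 at 0.99 Å (bond order 0.72), H6-C6 at 1.72 Å (0.12). At 76% of that stretch the path is not yet at its end: the energy there lies 7.2 kcal/mol above the minimum at the product end of the path. The step carries a 10.5 kcal/mol reaction energy in electronic energy between the minima at the two ends of the path at B3LYP-D3(BJ)/def2-SVP in the gas phase.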